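What sits on the reacting atoms, before anything is computed? The chloro member as drawn is `Cl[C:8]1=[CH:3][CH:5]=[CH:4]C1.C1COC([CH:6]=[O:9])O1>>Cl[C@@:8]12C[C@@H:4]([CH:5]=[CH:3]1)[C@H:6](C1OCCO1)[O:9]2`. Its diene, `Cl[C:8]1=[CH:3][CH:5]=[CH:4]C1`, is a five-membered carbon ring with double bonds at C3-C8 and C4-C5, and a methylene carbon closes the ring between C4 and C8. Chlorine stands on C8, one end of the diene, and C4, the other end, bears hydrogen. The partner, `[O:9]=[CH:6]C1OCCO1`, is an aldehyde: C6 holds O9 by a double bond, and it also carries one hydrogen and a five-membered ring with two oxygen atoms. That partner is the same in all four members.

Which bonds have to change? Two bonds form, C4-C6 and C8-O9, and the reacting atoms make a ring of six atoms at the transition state. The product is `Cl[C@:8]12[CH:3]=[CH:5][C@H:4](C1)[C@H:6](C1OCCO1)[O:9]2`. As drawn, C5-C3 rises to a double bond, while C4-C5, C3-C8 and C6-O9 each drop to a single bond.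

What differs from member to member? Only the group on C8, the atom that takes up O9. The methyl member starts from `C[C:8]1=[CH:3][CH:5]=[CH:4]C1`, the ethyl member from `CC[C:8]1=[CH:3][CH:5]=[CH:4]C1` and the methoxycarbonyl member from `COC(=O)[C:8]1=[CH:3][CH:5]=[CH:4]C1`. Methyl and ethyl put a saturated carbon on C8, methoxycarbonyl puts a carbonyl carbon there, and chloro puts a halogen atom there. In every member, then, the varied group stands directly on a reacting atom.

What could be said from the drawings alone? The forecaster reasoned that the diene would act as the nucleophile towards a poor carbonyl partner. It reasoned that the barrier would fall as the diene grew richer in electrons and rise as the diene was drained. Methyl and ethyl should push electron density into the diene and bring the barrier down. The forecaster expected the two to lie close, with ethyl just below methyl because ethyl should donate marginally more. The forecaster thought that chlorine would withdraw electrons by induction and that its lone pairs would repel the incoming oxygen. Chloro should therefore lie clearly above both of those members. The forecaster argued that the ester group would drain the diene at the very carbon that would have to give electron density to the oxygen. The methoxycarbonyl member should have the highest barrier of the four.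

Each link in that chain needs a number, and a number needs a convention. The setting, unless another is named: electronic energy, ωB97M-V/def2-TZVP//B3LYP-D3(BJ)/def2-SVP, the gas phase, with a barrier measured from the separated molecules. The members are compared by their exo transition states, and the endo ones are left out.

How high is each barrier? The blind forecast that the barriers would rise in the order the ethyl member, the methyl member, the chloro member and the methoxycarbonyl member holds as far as the calculation tells them apart: in rising order of the barrier in electronic energy above the separated molecules at ωB97M-V/def2-TZVP//B3LYP-D3(BJ)/def2-SVP in the gas phase: the methyl member, 11.7 kcal/mol, and the ethyl member, 11.9 kcal/mol, about the same; the chloro member, 14.2 kcal/mol; the methoxycarbonyl member, 18.2 kcal/mol. The series covers a range of 6.5 kcal/mol between the lowest and the highest value of the barrier in electronic energy above the separated molecules at ωB97M-V/def2-TZVP//B3LYP-D3(BJ)/def2-SVP in the gas phase in the series. Does that spread depend on the choice of functional? A second look at the same members has a range of 5.8 kcal/mol between the lowest and the highest value of the barrier in electronic energy above the separated molecules at B3LYP-D3(BJ)/def2-SVP in the gas phase in the series.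

Does the reaction energy separate the members in the same way? In rising order of the reaction energy in electronic energy between the separate, relaxed molecules of the two sides at ωB97M-V/def2-TZVP//B3LYP-D3(BJ)/def2-SVP in the gas phase: the ethyl member, -19.3 kcal/mol, and the methyl member, -19.1 kcal/mol, and the chloro member, -18.5 kcal/mol, about the same; the methoxycarbonyl member, -12.2 kcal/mol.

What of the transition states themselves? Any answer needs a definition of its terms: bond orders are Wiberg bond orders in the IAO basis and charges are IAO charges, at B3LYP-D3(BJ)/def2-SVP. Where on the path do the saddle points stand? The transition state is central in all four members. How far have the new bonds come? The two forming bonds have made 41% of their change in bond order on average at the transition state of the chloro member, and the two forming bonds have made 44% of their change in bond order on average at the transition state of the methoxycarbonyl member. How evenly do they change? The computed structures have a synchronicity of 0.67 at the transition state of the methyl member and a synchronicity of 0.68 at the transition state of the methoxycarbonyl member.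

Which new bond has moved on more? C4-C6 is further along than C8-O9 at the transition state of the chloro member, and at the transition state of the methoxycarbonyl member, C8-O9 is less advanced than C4-C6. The alkyl members need checking too: at the transition state of the methyl member, C8-O9 is less advanced than C4-C6, and at the transition state of the ethyl member, C8-O9 is less advanced than C4-C6.

What length has the bond at the varied position reached? In rising order of the length of C8-O9 at the transition state: the methoxycarbonyl member, 2.17 Å; the chloro member, 2.21 Å, and the ethyl member, 2.22 Å, and the methyl member, 2.22 Å, about the same.

One quantity remains to ask about, the charge on the atom that carries the varied group. In rising order of the charge on C8 at the transition state: the methoxycarbonyl member, 0.08 e, and the chloro member, 0.10 e, about the same; the ethyl member, 0.15 e, and the methyl member, 0.16 e, about the same. Does the charge on C8 go along with the barrier?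

Among the four members, in every pair that differs in both, the lower barrier in electronic energy above the separated molecules at ωB97M-V/def2-TZVP//B3LYP-D3(BJ)/def2-SVP in the gas phase goes with the more positive charge on C8 at the transition state; in one further pair the barrier differs though that charge does not.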